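A three-membered ring next to a hydrazone: the forecaster thought at once of a ring expansion. I retell that reasoning as I go, then I check it item by item.

I look at the reactant myself, `[H]/N=[C:7]1\O[C:6]1(C)/[C:5](C)=[N:2]/N`. C7 carries the exocyclic imine and shares a three-membered ring with the oxygen and C6. C6 also bears a methyl group and C5. C5 is double-bonded to N2, and N2 bears an amino group. The product is `[H]/N=[c:7]1\o[c:6](C)[c:5](C)[n:2]1N`, a five-membered ring. Two bonds form or break. N2-C7 forms. C7-C6 breaks. The reacting atoms N2, C5, C6 and C7 make a ring of four atoms at the saddle point.

Now the forecast. The forecaster mistook C7-C6 for the weakest bond of the reactant, though the ring bond between C6 and the oxygen is weaker. It reasoned that the oxygen and the imine nitrogen would stabilise positive character growing on C7, and that C5 would stabilise negative character on C6. The forecaster pictured N2 as poised to give its lone pair to C7. It expected the small ring to have widened a good deal at the saddle point, with the new bond to N2 guessed as the longer of the two.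

On the barrier, the forecaster reasoned that opening the small ring and gaining the five-membered one should make the product the more stable side. It thought that this should hold the barrier down. It also thought that the methyl groups and the amino group should make N2 a better nucleophile, and that this would take something off the barrier. On position, the forecaster argued that both bonds would need real rearrangement, so it guessed a central transition state.

That is the forecast. Now I turn to the calculation, geometry before energy. The calculation gives lengths of 1.95 Å for N2-C7 and 1.80 Å for C7-C6 at the transition state.

I want bond orders next, and I fix the meaning: by bond order is meant the Wiberg bond order in the IAO basis, by charge the IAO charge, at B3LYP-D3(BJ)/def2-SVP on the data set's geometries. The calculation gives N2-C7 with a bond order of 0.41 at the transition state and C7-C6 with a bond order of 0.45. On how far each has come: N2-C7 has made 36% of its change in bond order, and C7-C6 has made 53% of its change in bond order. For the pair, the two forming and breaking bonds have made 44% of their change in bond order on average. The two neighbouring bonds appear as N2-C5 with a bond order of 1.47 and C6-C5 with a bond order of 1.28. The charges come out as 0.39 e on C7 and 0.07 e on C6.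

Now the energies. I state the convention once: barriers are counted from the reactant as the data set optimised it on its own; unless something else is named they are given in electronic energy, in the gas phase, at B3LYP-D3/TZVP. The energies are the RGD1 data set's own, at B3LYP-D3/TZVP; the set assigned the saddle point to this reaction with a trained classifier and reports no path followed from it at a DFT level; bond orders and charges are ours, at B3LYP-D3(BJ)/def2-SVP on the data set's geometries. The calculation gives a barrier of 52.9 kcal/mol in electronic energy at B3LYP-D3/TZVP in the gas phase (above the reactant as the data set optimised it on its own). For the two sides it gives a reaction energy of -24.6 kcal/mol in electronic energy at B3LYP-D3/TZVP in the gas phase (between the molecules of the two sides, each as the data set optimised it on its own). The way back has a reverse barrier of 77.5 kcal/mol in electronic energy at B3LYP-D3/TZVP in the gas phase (above the product as the data set optimised it on its own).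

I go through the verdicts one at a time. On the forming bond: the blind forecast of 2.20 Å for N2-C7 at the transition state came out 0.25 Å too long. On the breaking bond: the forecast of 2.05 Å for C7-C6 came out 0.25 Å too long. On where the saddle point stands: the blind forecast that the transition state would be central holds: the transition state is central. On the height: the blind forecast of 24.0 kcal/mol for the barrier in electronic energy at B3LYP-D3/TZVP in the gas phase (above the reactant as the data set optimised it on its own) came out 28.9 kcal/mol too low.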